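`CO[B:8](OC)[CH2:4][C:2]#[C:9]C.C[CH:6]=[O:5]>>CO[B:8](OC)[O:5][C@H:6](C)[C:9](C)=[C:2]=[CH2:4]`

`CO[B:8](OC)[CH2:4][C:2]#[C:9]c1ncco1.C[CH:6]=[O:5]>>CO[B:8](OC)[O:5][C@H:6](C)[C:9](c1ncco1)=[C:2]=[CH2:4]`

The two reactions shown share their class: either one, taken from left to right as drawn, is a propargylboration of an aldehyde, in which the far end of the triple bond takes the carbonyl carbon over a ring of six.

One group is all that separates the two structures: on C9 the methyl member has a methyl group, and the oxazol-2-yl member has an oxazol-2-yl ring, a five-membered ring of three carbons, one nitrogen and one oxygen, attached through the carbon that lies between its nitrogen and its oxygen. Each left-hand side holds two molecules. One is acetaldehyde, with its carbonyl carbon C6 doubly bonded to O5. The other is a boron compound in which B8 carries two methoxy groups and the methylene carbon C4; C4 is attached to C2, and C2 is triple-bonded to C9. Each right-hand side holds one molecule, an allene along C4, C2 and C9, with C4 as a terminal methylene. It has two bonds that the left-hand side lacks: C9-C6, which ties the former aldehyde carbon to the allene, and B8-O5, which ties boron to the former carbonyl oxygen. One bond is gone: C4-B8. As drawn, C2-C4 is single on the left and double on the right, C9-C2 triple on the left and double on the right, and O5-C6 double on the left and single on the right. The changed group stands directly on C9 on both sides, an atom whose bonds change: at the end of the triple bond on the left, and on the right at the end of the allene, next to C6.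

One definition serves both members: right-hand side less left-hand side, taken between the separate, relaxed molecules of the two sides; the structures of reactants and products were optimised once, at B3LYP-D3(BJ)/def2-SVP, and their harmonic frequencies come from that level too; the four reaction energies are computed at B3LYP-D3(BJ)/def2-SVP for the gas phase; two reaction energies within 1.0 kcal/mol of each other are too close to call; otherwise the more negative one is named as the lower; in the free energies the temperature is 298.15 K and each molecule is an ideal gas at 1 atm; both reactions join two molecules into one; the entropy lost with the free motion of two molecules enters only the free energy, with a plus sign.

For the reaction energy in electronic energy the calculation returns -44.5 kcal/mol for the methyl member and -47.8 kcal/mol for the oxazol-2-yl member; the oxazol-2-yl member's reaction energy is the lower of the two, by 3.3 kcal/mol.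

In free energy the methyl member shows a reaction energy of -28.1 kcal/mol, the oxazol-2-yl member one of -31.4 kcal/mol; the oxazol-2-yl member's reaction energy is the lower of the two, by 3.3 kcal/mol.

The difference, the oxazol-2-yl member's reaction energy less the methyl member's, is itself a reaction energy: that of a formal exchange, the oxazol-2-yl member's reaction run forwards and the methyl member's run backwards.

The shifts from electronic energy to free energy are +16.4 kcal/mol (the methyl member) and +16.4 kcal/mol (the oxazol-2-yl member): the difference stays at -3.3 kcal/mol, the same to the tenth.

Within the class (37 counted pairs from 41 reactions), a reaction energy shifts by 16.4 kcal/mol in the median, a difference by 1.0 kcal/mol (sizes only); eight in ten differences change by 1.3 kcal/mol at most; a lower member can be named in electronic energy in 26 pairs: in free energy the same member is lower in 23, the other in none, and the call is too close in 3; the pairs counted for the class include this pair.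

Given a further pair from this class, the difference in electronic energy is kept as the estimate in free energy, with 1.3 kcal/mol either way covering eight cases out of ten; of the 26 ranked pairs the ranking survives in 23; one reaction energy alone shifts by 16.4 kcal/mol in the median, at least double the 1.0 kcal/mol of a difference; the accuracy of the harmonic treatment is not what these counts test.

In this pair the difference is the same to the tenth at both settings, within the rule's 1.3 kcal/mol; and the oxazol-2-yl member keeps the lower reaction energy from electronic energy to free energy.

How often such an estimate holds was counted on some computed cases of the class; for further cases it may hold less often.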